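The forecaster's first thought went to the atoms that must meet in this drawing: `C[C:6]1=[N+:8]([O-:3])CCC1.C/[CH:4]=[CH:2]\C=O>>C[C@:6]12CCC[N:8]1[O:3][C@@H:4](C)[C@H:2]2C=O`. As drawn, from left to right, this step is a 1,3-dipolar cycloaddition of a nitrone to an alkene. Partner A is `C[C:6]1=[N+:8]([O-:3])CCC1`, which bears O3, C6 and N8, and partner B is `C/[CH:4]=[CH:2]\C=O`, which bears C2 and C4. What can be read off before anything is computed? Partner A holds a five-membered ring. On that ring C6 bears a methyl group and N8 bears O3. N8 carries the formal positive charge and O3 the formal negative charge. Partner B has a methyl group on C4 and a formyl group on C2. Two bonds form, C6-C2 and O3-C4. C6-N8 drops to a single bond, and C2-C4 drops to a single bond.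

Which partner would supply the electrons? The forecaster reasoned that partner B would be the electron-poor side. It expected the filled orbital of partner A to pair with the empty orbital of partner B, and that pairing should fall on O3 and C4. The forecaster concluded that O3-C4 should be the shorter contact at the transition state. The forecaster argued that C6 carried a methyl group and the ring, so C6-C2 should be the longer contact. How high should the climb be? The forecaster judged that the substituted carbon C6 should raise the barrier. And where should the saddle point sit? The forecaster reasoned that the new bonds would be partly developed there and that the step would release energy, so the transition state should lie near the middle of the path.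

What has to be settled now? Three things: the height of the climb, the two distances at the top, and the position of the saddle point on the path. Take the height. Energies are given in electronic energy at ωB97M-V/def2-TZVP//B3LYP-D3(BJ)/def2-SVP in the gas phase and a barrier is counted from the complex of the two partners, unless something else is named. The climb comes out as a 15.5 kcal/mol barrier at ωB97M-V/def2-TZVP//B3LYP-D3(BJ)/def2-SVP in the gas phase, in electronic energy, above the complex of the two partners. The blind forecast of 20.0 kcal/mol for the barrier in electronic energy above the complex of the two partners at ωB97M-V/def2-TZVP//B3LYP-D3(BJ)/def2-SVP in the gas phase lies 4.5 kcal/mol over the calculated value. Across the whole step the calculation gives a reaction energy of -14.9 kcal/mol at ωB97M-V/def2-TZVP//B3LYP-D3(BJ)/def2-SVP in the gas phase, in electronic energy, between the minima at the two ends of the path.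

Now the distances, one contact at a time. The optimised structure has C6-C2 at 2.30 Å at the transition state. The forecast of 2.32 Å for C6-C2 is 0.02 Å longer than the calculated value and counts as a hit. The second contact stands as O3-C4 at 1.80 Å. The forecast of 2.08 Å for O3-C4 is 0.28 Å longer than the calculated value. What do these contacts reach at the far end of the path? There the structure has C6-C2 at 1.59 Å at the product end of the path and O3-C4 at 1.45 Å.

Distances are one measure, and electrons are another. By bond order is meant the Wiberg bond order in the IAO basis, by charge the IAO charge, at B3LYP-D3(BJ)/def2-SVP. The new bonds appear at the top as C6-C2 with a bond order of 0.31 at the transition state and O3-C4 with a bond order of 0.55. The two bonds drawn double in the partners appear as C6-N8 with a bond order of 1.33 and C2-C4 with a bond order of 1.28. At the transition state, O3-C4 is further along than C6-C2.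

Has charge moved from one partner to the other? Partner A has given up 0.15 e of charge at the transition state, and partner B has taken up 0.15 e of charge at the transition state. At the oxygen end the path runs from -0.54 e on O3 at the reactant end of the path to -0.39 e on O3 at the transition state. At the carbon end of partner A it runs from 0.08 e on C6 at the reactant end of the path to 0.17 e on C6 at the transition state.

Does the path pause anywhere on the way? Along the path the bonds change in one stage. How far have the new bonds come at the top? C6-C2 stands at 34% of its change in bond order at the transition state, and O3-C4 stands at 59% of its change in bond order. On average the two forming bonds stand at 46% of their change in bond order, and the calculation adds a synchronicity of 0.73 at the transition state. The blind forecast that the transition state would be central holds: the saddle point is central.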